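The nitrone `CC/[CH:5]=[N+:6](/C)[O-:7]` carries an ethyl group and a hydrogen on C5, a methyl group on N6, and the formally negative O7 on N6. The alkene `C[C:2](CC#N)=[CH2:3]` bears a methyl group and a cyanomethyl group on C2, and C3 is a plain methylene end. The reaction as drawn is `CC/[CH:5]=[N+:6](/C)[O-:7].C[C:2](CC#N)=[CH2:3]>>CC[C@@H:5]1[N:6](C)[O:7][C@:2](C)(CC#N)[CH2:3]1`. As drawn, from left to right, this step is a 1,3-dipolar cycloaddition of a nitrone to an alkene. Two bonds form, C5-C3 and O7-C2, and C5-N6 and C3-C2 each drop to a single bond. The product `CC[C@H:5]1[CH2:3][C@@:2](C)(CC#N)[O:7][N:6]1C` is a five-membered ring of C5, N6, O7, C2 and C3, with C2 as a quaternary carbon.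

The forecaster reasoned that a cyano group one carbon away from the alkene would exert only a mild inductive pull. The forecaster judged that such an alkene would be fairly unreactive. It reasoned that a nitrone with only alkyl groups would be weakly activated as well. A barrier typical of an unactivated pair of partners should result. The forecaster reasoned that turning two pi bonds into two sigma bonds would make the step exothermic. The forecaster judged that the new quaternary centre and the lost stabilisation of the nitrone would temper this.

The level is ωB97M-V/def2-TZVP//B3LYP-D3(BJ)/def2-SVP in the gas phase, the energies are given in electronic energy and a barrier is counted from the separated molecules, unless something else is named. The calculation gives a 13.5 kcal/mol barrier above the separated molecules, in electronic energy at ωB97M-V/def2-TZVP//B3LYP-D3(BJ)/def2-SVP in the gas phase. The blind forecast of 15.5 kcal/mol for the barrier in electronic energy above the separated molecules at ωB97M-V/def2-TZVP//B3LYP-D3(BJ)/def2-SVP in the gas phase lies 2.0 kcal/mol over the calculated value and counts as a hit.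

The same structures can be taken through other levels. With the saddle point and the minima on both sides kept as optimised at B3LYP-D3(BJ)/def2-SVP, the barrier in electronic energy above the separated molecules in the gas phase comes to 7.8 kcal/mol at B3LYP-D3(BJ)/def2-SVP, 7.3 kcal/mol at B3LYP-D3(BJ)/6-31G(d), 9.6 kcal/mol at M06-2X/6-31G(d), 11.7 kcal/mol at PBE0-D3(BJ)/def2-TZVP and 13.5 kcal/mol at ωB97M-V/def2-TZVP. Taking the geometry's own level as the reference, going from B3LYP-D3(BJ)/def2-SVP to B3LYP-D3(BJ)/6-31G(d)//B3LYP-D3(BJ)/def2-SVP, in electronic energy in the gas phase, moves the barrier, counted from the separated molecules, by 0.5 kcal/mol: the two values count as about the same. Next, going from B3LYP-D3(BJ)/def2-SVP to M06-2X/6-31G(d)//B3LYP-D3(BJ)/def2-SVP, in electronic energy in the gas phase, raises the barrier, counted from the separated molecules, by 1.8 kcal/mol. Likewise, going from B3LYP-D3(BJ)/def2-SVP to PBE0-D3(BJ)/def2-TZVP//B3LYP-D3(BJ)/def2-SVP, in electronic energy in the gas phase, raises the barrier, counted from the separated molecules, by 3.9 kcal/mol.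

The last variation is the medium. At B3LYP-D3(BJ)/def2-SVP, in electronic energy, a conductor-like polarizable continuum model of toluene in place of the gas phase raises the barrier, counted from the separated molecules, by 1.8 kcal/mol, and at B3LYP-D3(BJ)/def2-SVP, in electronic energy, the SMD (solvation model based on density) continuum model of toluene in place of the gas phase raises the barrier, counted from the separated molecules, by 2.2 kcal/mol. Turning to the second solvent, at B3LYP-D3(BJ)/def2-SVP, in electronic energy, a conductor-like polarizable continuum model of acetonitrile in place of the gas phase raises the barrier, counted from the separated molecules, by 3.5 kcal/mol, and at B3LYP-D3(BJ)/def2-SVP, in electronic energy, the SMD (solvation model based on density) continuum model of acetonitrile in place of the gas phase raises the barrier, counted from the separated molecules, by 3.2 kcal/mol.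

Where the step leads comes last. The path ends with a -27.9 kcal/mol reaction energy between the minima at the two ends of the path, in electronic energy at ωB97M-V/def2-TZVP//B3LYP-D3(BJ)/def2-SVP in the gas phase. The same path has a -21.7 kcal/mol reaction energy between the minima at the two ends of the path, in electronic energy at B3LYP-D3(BJ)/def2-SVP in the gas phase. The separated species show a -37.3 kcal/mol reaction energy between the separate, relaxed molecules of the two sides, in electronic energy at ωB97M-V/def2-TZVP//B3LYP-D3(BJ)/def2-SVP in the gas phase. The blind forecast of -25.0 kcal/mol for the reaction energy in electronic energy between the separate, relaxed molecules of the two sides at ωB97M-V/def2-TZVP//B3LYP-D3(BJ)/def2-SVP in the gas phase lies 12.3 kcal/mol over the calculated value.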